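Read from the structures, `FC(F)(F)[C:9]#[N+:6][O-:8].COC(=O)[C:3]#[C:1]C(F)(F)F>>COC(=O)[c:3]1[c:9](C(F)(F)F)[n:6][o:8][c:1]1C(F)(F)F` places a trifluoromethyl group on C9 of the nitrile oxide and another on C1 of the alkyne, with an ester group on C3, the other alkyne carbon. As drawn, from left to right, this step is a 1,3-dipolar cycloaddition of a nitrile oxide to an alkyne.

The nitrile oxide `[O-:8][N+:6]#[C:9]C(F)(F)F` offers a three-atom unit, C9, N6 and O8, with a triple bond between C9 and N6 and a single bond between N6 and O8. Formal charges stand on two of these atoms: plus on N6, minus on O8. C9 bears one substituent, its trifluoromethyl group, and carries no hydrogen. The alkyne `COC(=O)[C:3]#[C:1]C(F)(F)F` has its triple bond between C3 and C1, and neither end carries a hydrogen. The ester group on C3 is joined through its carbonyl carbon and ends in a methoxy group; none of its atoms carries a label.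

Two bonds form. C9-C3 joins the carbon of the nitrile oxide to the alkyne carbon with the ester group, and O8-C1 joins the oxygen of the nitrile oxide to the alkyne carbon with the trifluoromethyl group. No bond is drawn as broken. C9-N6 and C3-C1, each drawn triple in its reactant, stand in the product as bonds of the new ring, and N6-O8 is drawn single on both sides.

The product `COC(=O)[c:3]1[c:9](C(F)(F)F)[n:6][o:8][c:1]1C(F)(F)F` is an isoxazole, neutral as drawn, with one new ring of five atoms. In that ring C9 and C1 keep their trifluoromethyl groups and C3 its ester group, while N6 and O8 bear ring bonds alone.

Barriers from the separated molecules, in electronic energy, in the gas phase, on geometries optimised at B3LYP-D3(BJ)/def2-SVP. This step's barrier is 13.2 kcal/mol at B3LYP/def2-SVP and 6.0 kcal/mol at B3LYP-D3(BJ)/def2-SVP: it moves by -7.2 kcal/mol. The class's own record, 111 steps computed alike: a median move of -6.8 kcal/mol, eight of ten from -8.5 kcal/mol to -5.2 kcal/mol: this step lies inside that span. The barrier at B3LYP/def2-SVP with the class's median added came within 1.7 kcal/mol of the barrier at B3LYP-D3(BJ)/def2-SVP in eight of ten or more of these steps: allow for as much on a next step of the class. This step's own sum, 6.4 kcal/mol, misses its barrier at B3LYP-D3(BJ)/def2-SVP by 0.4 kcal/mol: within the allowance; with nothing added the two barriers lie 7.2 kcal/mol apart; this step is one of the 111 steps counted.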